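Here is the step, and I want you to look first at the groups on its reacting atoms: `O=C(C(F)(F)F)[C:3]#[N+:6][S-:1].O=S(=O)(c1ccc(Cl)cc1)[C:9]#[N:4]>>O=C(C(F)(F)F)[c:3]1[n:6][s:1][c:9](S(=O)(=O)c2ccc(Cl)cc2)[n:4]1`.

As drawn, from left to right, this step is a 1,3-dipolar cycloaddition of a nitrile sulfide to a nitrile.

What sits on C3? A trifluoroacetyl group: a ketone carbonyl whose carbon also carries the trifluoromethyl group. In the nitrile sulfide on the left, C3 is triple-bonded to N6, and N6 bears S1 at the end of the chain. The formal charges stand on that chain: plus on N6, minus on S1. What sits on C9? In the second molecule, a nitrile, C9 is triple-bonded to N4 and carries a sulfonyl group. The sulfur of that group holds two oxygens and a benzene ring, and the ring has a chlorine para to the sulfur.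

Now turn to the right-hand side. You find one molecule, with no formal charges, and it holds a new five-membered ring. Which bonds are new? C3-N4 forms, and S1-C9 forms. In the ring, C3, bearing the trifluoroacetyl group, is bonded to N6 and N4; C9, bearing the sulfonyl group, is bonded to S1 and N4. Which bonds are gone? No pair of atoms bonded on the left stands apart on the right. What you do see is a change in how two bonds are drawn: C3-N6 and N4-C9 are triple on the left, and on the right each is a bond of the ring.

Both levels are run on one set of geometries, from B3LYP-D3(BJ)/def2-SVP; each reaction energy is taken between the separate, relaxed molecules of the two sides; electronic energies in the gas phase are used throughout.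

The reaction energy of this step is -53.0 kcal/mol at B3LYP/def2-SVP, -61.2 kcal/mol at B3LYP-D3(BJ)/def2-SVP: the reaction energy shifts by -8.2 kcal/mol.

For this class (61 counted steps), the same change of level shifts the reaction energy by -7.0 kcal/mol in the median, by -7.8 kcal/mol to -5.9 kcal/mol in eight of ten; this step is among those counted and lies under that span.

For a further step in this class, its reaction energy at B3LYP/def2-SVP less 7.0 kcal/mol stands for the one at B3LYP-D3(BJ)/def2-SVP, give or take 1.1 kcal/mol, as far as that span reaches from the median; what the margin covers is the shift's spread among the counted steps, not the error of either level.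

This step by the rule: -53.0 kcal/mol less 7.0 kcal/mol comes to -60.0 kcal/mol; the value computed at B3LYP-D3(BJ)/def2-SVP is -61.2 kcal/mol, 1.2 kcal/mol away, outside the margin.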